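`C[C:2]([CH3:5])=[C:1](C)[N-:8][N+:7]#[C:4]CC#N`

How far has H5 travelled from C5 towards C4 at the top of the climb, and what does that climb cost? Here is the step as drawn: `C[C:2]([CH3:5])=[C:1](C)[N-:8][N+:7]#[C:4]CC#N>>C[C:2](=[CH2:5])/[C:1](C)=[N:8]\[N:7]=[CH:4]\CC#N`. The step drawn here, read from left to right, is a [1,6] shift of hydrogen from a methyl group, cis to the dipole on the far carbon of the vinyl group, to the nitrile carbon of an N-vinyl nitrile imine, giving an azine. This shift is one of two rival steps of this nitrile imine, and this calculation does not show it to beat the other, ring closure to a 4H-pyrazole.

Take the left-hand structure the way you would at the bench, atom by atom. C1 carries a methyl group and N8, and it is double-bonded to C2. C2 carries two methyl groups, and one of them is C5, which holds H5. N8 bears the formal negative charge and N7 the formal positive charge. N7 is triple-bonded to C4, and C4 carries the cyanomethyl group.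

Now push the arrows. H5-C5 breaks and H5-C4 forms. The chain between those two carbons has to reorganise as well: C5-C2 rises to a double bond, C1-N8 rises to a double bond, and C2-C1 drops to a single bond. C4 ends up double-bonded to N7, holding the former H5 and the cyanomethyl group, and the drawn product has no formal charges.

By bond order is meant the Wiberg bond order in the IAO basis, by charge the IAO charge, at B3LYP-D3(BJ)/def2-SVP. What does the structure look like with H5 in transit? The saddle point shows 1.42 Å for H5-C4 and 1.31 Å for H5-C5 at the transition state. For scale, the molecule starts with H5-C5 at 1.11 Å at the reactant end of the path and finishes with H5-C4 at 1.10 Å at the product end of the path.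

Which of the two bonds has come further? H5-C4 stands at 42% of its change in bond order at the transition state, and H5-C5 stands at 44% of its change in bond order. At the transition state, H5-C5 and H5-C4 are about equally far along. Where does that put the saddle point between the two ends? On average the two forming and breaking bonds stand at 43% of their change in bond order at the transition state, and this is a central transition state.

What has the rest of the chain done by then? The saddle point has a C5-C2 bond order of 1.27 at the transition state and a C1-N8 bond order of 1.30. Beside them stand a C2-C1 bond order of 1.45 and an N8-N7 bond order of 1.38. What charge does H5 carry on its way over? The calculation has 0.13 e on H5 at the reactant end of the path and 0.13 e on H5 at the transition state. Does the path stop anywhere on the way? The path has a single stage.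

That leaves the cost. Unless something else is named, an energy here is an electronic energy at ωB97M-V/def2-TZVP on geometries from B3LYP-D3(BJ)/def2-SVP in the gas phase and a barrier is counted from the minimum at the reactant end of the path. For this hydrogen shift the calculation has a barrier of 22.7 kcal/mol in electronic energy above the minimum at the reactant end of the path at ωB97M-V/def2-TZVP//B3LYP-D3(BJ)/def2-SVP in the gas phase. Where does the step end? The azine closes the path with a reaction energy that comes to -32.1 kcal/mol in electronic energy between the minima at the two ends of the path at ωB97M-V/def2-TZVP//B3LYP-D3(BJ)/def2-SVP in the gas phase.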